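Student: How would I estimate the barrier and the four changing distances at the saddle point for this exchange without a computer?

The problem as it is set reads like this. Take the reaction `C[NH:1]O.C[CH2:5][C:9](=O)O>>C[CH3:5].C[N:1](O)[C:9](=O)O`. How high is the barrier, and how long are C5-H1, C9-N1, N1-H1 and C5-C9 at the transition state? The convention for the answer comes next. The energies are electronic energies at B3LYP-D3/TZVP in the gas phase, each side as the set optimised it, each molecule on its own: the energies and the saddle point come from the RGD1 data set, which assigned the saddle point to this reaction with a trained classifier and reports no path followed from it at a DFT level. Ours are the bond orders (Wiberg, IAO basis) and the IAO charges, at B3LYP-D3(BJ)/def2-SVP on the set's geometries.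

Begin with the structures as drawn. In the reactants N1 carries a methyl group, a hydroxyl group and H1, while C5 is the methylene carbon bonded to the carboxyl carbon C9. In the products the former H1 sits on C5, giving `C[CH3:5]`, and C9 sits on N1, giving `C[N:1](O)[C:9](=O)O`. So C5-H1 forms and C9-N1 forms, while N1-H1 breaks and C5-C9 breaks. The four reacting atoms make a ring of four atoms at the transition state.

What would one say from the structures alone? The forecaster reasoned that cleaving the bond between an alkyl carbon and a carboxyl carbon is costly. It thought that the methylene carbon could take up the hydrogen only in a bent, poorly aligned arrangement. The forecaster judged that the carbonyl group and the hydroxyl group on nitrogen would help somewhat, and it expected a polar, rather weak bond from nitrogen to hydrogen to ease the shift. The barrier should even so stand above that of ordinary polar additions. The forecaster expected the carbon-carbon bond to be strongly stretched, because it thought this cleavage the hardest part. It pictured the hydrogen roughly between its two partners, so the new bond to carbon should be somewhat elongated.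

Now the energies. The calculation finds a barrier of 71.1 kcal/mol above the separate reactants. On the height: the blind forecast of 78.0 kcal/mol for the barrier came out 6.9 kcal/mol too high. The two sides differ by a -4.1 kcal/mol reaction energy. For the way back the same saddle point means a reverse barrier of 75.2 kcal/mol above the separate products.

Then the geometry. The optimised saddle point has C5-H1 at 1.48 Å and C9-N1 at 1.57 Å and N1-H1 at 1.25 Å and C5-C9 at 2.11 Å at the transition state. The forecast of 2.20 Å for C5-C9 came out 0.09 Å too long, which counts as a hit. For the bond to hydrogen, the forecast of 1.50 Å for C5-H1 came out 0.02 Å too long, which counts as a hit. How far have the bonds changed there? The four forming and breaking bonds have made 52% of their change in bond order on average, and at the transition state, C5-H1 is less advanced than C5-C9.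

In short: a barrier of 71.1 kcal/mol above the separate reactants at B3LYP-D3/TZVP; C5-H1 at 1.48 Å and C9-N1 at 1.57 Å and N1-H1 at 1.25 Å and C5-C9 at 2.11 Å at the transition state.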